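`CNC[CH:1](C)[CH:7](O)[OH:9]`

C1-H7 has to form, and C7-H7 and C7-C1 have to break, in `CNC[CH:1](C)[CH:7](O)[OH:9]>>[H]/[O+]=[C-:7]/[OH:9].CNC[CH2:1]C`. Take nothing in that drawing on trust; check it atom by atom. In the reactant `CNC[CH:1](C)[CH:7](O)[OH:9]`, C7 carries H7, two hydroxyl groups (one of them through O9) and the bond to C1. C1 carries a methyl group, a hydrogen and the methylene that leads on to the methylamino nitrogen. What does the right-hand side claim? In `C[CH2:1]CNC`, the former H7 sits on C1 where C7 used to stand, so the amine keeps all of its other carbons and its nitrogen. In `[H]/[O+]=[C-:7]/[OH:9]`, C7 is left with its two oxygens alone, drawn with a formal negative charge on C7 and a formal positive charge on the oxygen that bears no label. Two carbons part, one hydrogen crosses between them, and the drawing is silent on how.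

Any claim from here on needs a stated yardstick. What follows is electronic energy at B3LYP-D3(BJ)/def2-SVP in the gas phase wherever nothing else is named, with each barrier counted from the minimum at the reactant end of the path. By bond order is meant the Wiberg bond order in the IAO basis, by charge the IAO charge.

How far is H7 from C1, and how long is C7-C1? 5% into the stretch of the path in which the bonds change, the electronic energy at B3LYP-D3(BJ)/def2-SVP in the gas phase stands at 29.0 kcal/mol above the minimum at the reactant end of the path; C1-H7 is 2.54 Å long (bond order 0.00), C7-H7 is 1.10 Å long (0.93), C7-C1 is 2.03 Å long (0.78).

How high is the barrier for carrying H7 from C7 to C1? The calculation finds a barrier in electronic energy above the minimum at the reactant end of the path at B3LYP-D3(BJ)/def2-SVP in the gas phase that comes to 74.0 kcal/mol. Set beside it stands a barrier in electronic energy above the minimum at the reactant end of the path at ωB97M-V/def2-TZVP//B3LYP-D3(BJ)/def2-SVP in the gas phase that comes to 83.0 kcal/mol.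

Where on the stretch does that summit lie? The transition state comes at 47% of the stretch of the path in which the bonds change. And do C7-C1, C7-H7 and C1-H7 change together or one after the other? C7-C1 is half changed at 50% of that stretch; C1-H7 is half changed at 56% of that stretch; C7-H7 is half changed at 56% of that stretch. Which has come furthest at the summit, C7-C1 or one of the two bonds to H7? C7-C1 is further along than C1-H7 at the transition state, and at the transition state, C7-C1 is further along than C7-H7. How far have the bond changes come there overall? Judged by how far the bond changes have come, the transition state is early. Is there any resting place for H7 between C7 and C1? The path has a single stage.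

Who holds H7 on the far side of the summit, C7 or C1? 51% into the stretch of the path in which the bonds change, the electronic energy at B3LYP-D3(BJ)/def2-SVP in the gas phase stands at 72.7 kcal/mol above the minimum at the reactant end of the path; C1-H7 is 1.50 Å long (bond order 0.30), C7-H7 is 1.22 Å long (0.62), C7-C1 is 2.38 Å long (0.46).

The point at 51% of that stretch is not the path's end: its energy stands 40.2 kcal/mol above the minimum at the product end of the path. The calculation gives a 32.5 kcal/mol reaction energy in electronic energy between the minima at the two ends of the path at B3LYP-D3(BJ)/def2-SVP in the gas phase.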